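`CO[C:7]1=[C:6](OC)[CH2:9][S:8](=O)(=O)[CH2:2]1`

Each of the two inner ring carbons, C6 and C7, carries a methoxy group, and the two are joined by the ring's double bond. Next to them sit the two methylene carbons: C9 is bonded to C6, C2 is bonded to C7, and both are bonded to the sulfur atom S8, which bears two doubly bonded oxygens and completes the five-membered ring. The drawn ring has the same groups on both sides of S8. The reaction as drawn is `CO[C:7]1=[C:6](OC)[CH2:9][S:8](=O)(=O)[CH2:2]1>>CO[C:7]([C:6](OC)=[CH2:9])=[CH2:2].O=[S:8]=O`. As drawn, from left to right, this step is a cheletropic loss of sulfur dioxide from a 3-sulfolene to a diene. Reading the two sides against each other gives the bonds at stake. C9-S8 and C2-S8 break, and S8 leaves with its two oxygens as `O=S=O`. C9-C6 rises to a double bond, C7-C2 rises to a double bond, and C6-C7 drops to a single bond. The four carbons C2, C7, C6 and C9 remain as the chain of `C=C(OC)C(=C)OC`, with each methoxy group still on its carbon.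

From these structures one would expect a single transition state with the two bonds to sulfur lengthening in concert. The outward shift of the ring double bond should belong to that same event. The forecaster reasoned that the two methylene carbons stood in identical surroundings. With nothing to favour one bond over the other, the two should cleave together. The path should then have one stage, with no intermediate and no shoulder. The forecaster judged that the transition state should lie around the middle of the path. Both carbon-sulfur distances should be appreciably stretched there. The methoxy groups were thought to act on the breaking bonds only through the pi system. They should lower the barrier only modestly relative to the unsubstituted ring. The forecaster inferred its figure for the barrier from that unsubstituted case as a benchmark, trimmed a little for the two methoxy groups.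

The path itself comes next, from the reactant end onward. The level is B3LYP-D3(BJ)/def2-SVP in the gas phase and the energies are given in electronic energy, unless something else is named; a barrier is counted from the minimum at the reactant end of the path. The quantities to read are the distance and the bond order of each bond to S8, and bond orders are Wiberg bond orders in the IAO basis and charges are IAO charges. On the climb, the thing to look at is how the sulfur atom stands between its two methylene carbons: at 24% of the stretch of the path in which the bonds change the electronic energy at B3LYP-D3(BJ)/def2-SVP in the gas phase is 11.7 kcal/mol above the minimum at the reactant end of the path, with C9-S8 at 1.93 Å (bond order 0.66), C2-S8 at 2.04 Å (0.59).

The next place to look at is the top of the climb. Where does the transition state lie? The transition state comes at 46% of the stretch of the path in which the bonds change. For its position, the blind forecast that the transition state would be central holds: judged by how far the bond changes have come, the transition state is central. The height of this transition state comes out as a 16.3 kcal/mol barrier in electronic energy above the minimum at the reactant end of the path at B3LYP-D3(BJ)/def2-SVP in the gas phase. The calculation also gives a 30.0 kcal/mol barrier in electronic energy above the minimum at the reactant end of the path at ωB97M-V/def2-TZVP//B3LYP-D3(BJ)/def2-SVP in the gas phase. The blind forecast of 32.0 kcal/mol for the barrier in electronic energy above the minimum at the reactant end of the path at B3LYP-D3(BJ)/def2-SVP in the gas phase came out 15.7 kcal/mol too high.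

What shape does the path have between its two ends? The blind forecast that the path would run in one stage holds: along the path the bonds change in one stage. Do the two bonds to sulfur change together or one after the other? Each has its own mark on the path: C9-S8 is half changed at 54% of the stretch of the path in which the bonds change, and C2-S8 is half changed at 44% of that stretch. As to the sequence, the blind forecast that the two bonds would change together along the path has the numbers leaning against it: they put C2-S8 ahead, though not by enough on every measure for a firm call.

Past the saddle point, the two distances from S8 are again the thing to read: at 97% of the stretch of the path in which the bonds change the electronic energy at B3LYP-D3(BJ)/def2-SVP in the gas phase is 0.1 kcal/mol above the minimum at the reactant end of the path, with C9-S8 at 2.63 Å (bond order 0.12), C2-S8 at 2.85 Å (0.04). At 97% of that stretch the path is not yet at its end: the energy there lies 10.3 kcal/mol above the minimum at the product end of the path. The step has a reaction energy in electronic energy between the minima at the two ends of the path at B3LYP-D3(BJ)/def2-SVP in the gas phase that comes to -10.2 kcal/mol. The def2-SVP basis is too small for the bonds of oxidised sulfur. This step's reaction energy is better taken from ωB97M-V/def2-TZVP, which on the same geometries gives +3.8 kcal/mol. In electronic energy the step is therefore uphill, not downhill.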